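`COC(=O)[C:6]1=[C:2](c2c(F)c(F)c(F)c(F)c2F)[N:9](C)[C:4](=[O:8])[C:5]1=[O:10]`

The starting material is a five-membered ring of C6, C2, N9, C4 and C5, and it carries a methyl ester on C6, a pentafluorophenyl group on C2, a methyl group on N9, and a carbonyl oxygen on each of the two remaining ring carbons, O8 on C4 and O10 on C5. The reaction as drawn is `COC(=O)[C:6]1=[C:2](c2c(F)c(F)c(F)c(F)c2F)[N:9](C)[C:4](=[O:8])[C:5]1=[O:10]>>COC(=O)[C:6](/[C:2](c1c(F)c(F)c(F)c(F)c1F)=[N:9]/C)=[C:5]=[O:10].[C-:4]#[O+:8]`. As drawn, from left to right, this step is a loss of carbon monoxide from a pyrrole-2,3-dione to an imidoylketene.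

Take the ring as drawn. C6 and C2 share the ring's carbon-carbon double bond, N9 is an amide nitrogen bonded to C2 and to C4, and C4 and C5 are two carbonyl carbons bonded directly to each other. C4 is the atom that departs. It is held in the ring by two single bonds, N9-C4 and C4-C5. Both of these break in this step, and C4 leaves with O8 as carbon monoxide, a separate small molecule. C4-O8 is a double bond in the ring compound and a triple bond in carbon monoxide.

With C4 gone, the ring is open, and what remains is a chain running from N9 through C2 and C6 to C5. N9-C2 rises to a double bond, with the methyl group on N9 and the pentafluorophenyl group on C2. C6-C2 drops to a single bond. C5-C6 rises to a double bond, and O10 stays on C5, which gives the chain its ketene end. C6 keeps its methyl ester.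

Both barriers are electronic energies in the gas phase, counted from the reactant at its lowest located minimum, on geometries from B3LYP-D3(BJ)/def2-SVP. Between B3LYP-D3(BJ)/def2-SVP and ωB97M-V/def2-TZVP this step's barrier moves by -2.8 kcal/mol: from 43.8 kcal/mol to 41.0 kcal/mol. For that change the class's median is -2.7 kcal/mol over 125 steps computed alike; eight of ten lie between -3.6 kcal/mol and -1.7 kcal/mol; this step lies inside that span. What to allow for on a next step of this class computed alike: 1.0 kcal/mol around the barrier at B3LYP-D3(BJ)/def2-SVP with the class's median added, as in eight of ten or more of these steps. This step's own sum, 41.1 kcal/mol, misses its barrier at ωB97M-V/def2-TZVP by 0.1 kcal/mol: within the allowance; with nothing added the two barriers lie 2.8 kcal/mol apart; this step is one of the 125 steps counted.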